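A: The forecaster reasoned that a saturated carbon changing places from one terminus of a three-atom unit to the other would be a costly kind of shift. It expected both the breaking and the forming bond to be long and partial at the transition state.

B: Let me fix the structures before we go on. In the reactant `C[N:7]([C:9](N)=[C:2](C)C)[CH2:3]O` the hydroxymethyl carbon C3 is bonded to N7. In the product `C/[N:7]=[C:9](/N)[C:2](C)(C)[CH2:3]O` it is bonded to C2, which bears two methyl groups.

A: C3-N7 breaks and C2-C3 forms. C2-C9 drops to a single bond and C9-N7 rises to a double bond. The reacting atoms C3, N7, C9 and C2 make a ring of four atoms at the transition state.

B: What did the forecaster think would bring the cost of such a shift down?

A: The forecaster argued that the fragments could polarise. It reasoned that the diamino-alkene unit would tolerate developing negative charge. It reasoned that the hydroxyl oxygen on the migrating carbon would stabilise positive charge there. The forecaster pictured the transition state as a tight ion pair. It expected that picture to put the barrier below that of a plain alkyl shift. The forecaster thought that a cost would remain since two strong sigma bonds would be partly made at once. It expected the two methyl groups to add somewhat to the barrier.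

B: And where did it place the transition state between the two sides?

A: The forecaster expected the product to lie somewhat below the reactant in energy. It reasoned that the transition state should therefore be central.

B: Which of the two partial bonds did it take to be the shorter one?

A: The forecaster expected the breaking bond to be the shorter of the two. It reasoned that the nitrogen-carbon bond would be the one being ionised. It thought that the carbon-carbon bond would have to close at a less accessible carbon.

B: Now the saddle point itself. What are the two lengths there?

A: The calculation gives 2.15 Å for C3-N7 and 2.47 Å for C2-C3 at the transition state.

B: And the bond orders in the ring?

A: A word on definitions: charges are IAO charges and bond orders are Wiberg bond orders in the IAO basis, at B3LYP-D3(BJ)/def2-SVP on the data set's geometries. The calculation gives a bond order of 0.39 for C3-N7 at the transition state and a bond order of 0.32 for C2-C3. For the other two bonds of the ring it gives a bond order of 1.22 for C2-C9 and a bond order of 1.45 for C9-N7.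

B: How far has each of the forming and breaking bonds changed?

A: On the share of change: C3-N7 stands at 63% of its change in bond order, and C2-C3 stands at 33% of its change in bond order. C3-N7 is further along than C2-C3 at the transition state. On average the two forming and breaking bonds stand at 48% of their change in bond order at the transition state.

B: The ion-pair idea makes me ask about charges.

A: The calculation shows C3 with a charge of 0.04 e, C2 with a charge of -0.17 e and N7 with a charge of -0.36 e.

B: Then the energies. By what convention are they given?

A: The convention is this: barriers are counted from the reactant as the data set optimised it on its own; unless something else is named they are given in electronic energy, in the gas phase, at B3LYP-D3/TZVP. Bond orders and charges are ours, at B3LYP-D3(BJ)/def2-SVP on the geometries of the RGD1 data set; the energies are that set's own, at B3LYP-D3/TZVP; the set assigned the saddle point to this reaction with a trained classifier, and it reports no path followed from it at a DFT level. The data set lists this step in the opposite direction: the side told here as the reactant is the one that it lists as the product, and the barrier told here is counted from the data set's own energies of the saddle point and of that side.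

B: How high is the barrier?

A: The calculation gives a 71.9 kcal/mol barrier in electronic energy at B3LYP-D3/TZVP in the gas phase (above the reactant as the data set optimised it on its own).

B: And the two sides against each other?

A: The calculation gives a reaction energy in electronic energy at B3LYP-D3/TZVP in the gas phase (between the molecules of the two sides, each as the data set optimised it on its own) that comes to -17.3 kcal/mol. For the way back it gives a reverse barrier in electronic energy at B3LYP-D3/TZVP in the gas phase (above the product as the data set optimised it on its own) that comes to 89.2 kcal/mol.

B: Item by item, then. On the barrier: the blind forecast of 34.0 kcal/mol for the barrier in electronic energy at B3LYP-D3/TZVP in the gas phase (above the reactant as the data set optimised it on its own) lies 37.9 kcal/mol under the calculated value.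

A: On the position of the saddle point: the blind forecast that the transition state would be central holds: the saddle point is central.

B: On the breaking bond: the blind forecast of 2.05 Å for C3-N7 at the transition state is 0.10 Å shorter than the calculated value and counts as a hit.

A: On the forming bond: the forecast of 2.20 Å for C2-C3 is 0.27 Å shorter than the calculated value.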